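The bonds to make and break come straight off the scheme `[cH:10]1[cH:11][n:5][n:3][cH:1][n:8]1.C1CC([CH:9]=[CH2:2])C1>>C1CC([C@@H:9]2[C@H:11]3[CH:10]=[N:8][C@H:1]([N:3]=[N:5]3)[CH2:2]2)C1`: C11-C9 and C1-C2 form, and nothing breaks outright. The step drawn here, read from left to right, is a Diels-Alder reaction of an azine with an alkene. On the left stand two molecules. One is a six-membered ring of three carbons and three nitrogens, running C10, C11, N5, N3, C1, N8 and back to C10. The other is a cyclobutane carrying a vinyl group, with C9 as the alkene carbon on the cyclobutane and C2 as the methylene end. Of the four reacting carbons, C11 and C1 each bear one hydrogen, C9 bears one hydrogen and the cyclobutane, and C2 bears two hydrogens. On the right stands one bicyclic molecule with C11 and C1 as its bridgeheads, joined by three two-atom bridges: N5 and N3, C10 and N8, C9 and C2. C9-C2 drops to a single bond. N5-N3 rises to a double bond, and C10-N8 rises to a double bond. C11-N5, C10-C11, N3-C1 and C1-N8 each drop to a single bond. C1, C9 and C11 are drawn with a defined configuration in the product. The energies are electronic, in the gas phase; reaction energies are differences between the separate, relaxed molecules of the two sides; one set of geometries, optimised at B3LYP-D3(BJ)/def2-SVP, serves both levels. The reaction energy of this step is -17.9 kcal/mol at M06-2X/def2-TZVP, -20.5 kcal/mol at ωB97M-V/def2-TZVP: the reaction energy shifts by -2.6 kcal/mol. For this class (586 counted steps), the same change of level shifts the reaction energy by -3.1 kcal/mol in the median, by -3.7 kcal/mol to -2.6 kcal/mol in eight of ten; among those counted, this step lies at the upper end of that span. For a further step of this class, its reaction energy at M06-2X/def2-TZVP less 3.1 kcal/mol stands for the one at ωB97M-V/def2-TZVP, with a margin of 0.6 kcal/mol, that span's farthest reach from its median; such a margin covers the move from one level to the other and says nothing of the error left at the second. Applied to this step, the rule turns -17.9 kcal/mol into -21.0 kcal/mol (less 3.1 kcal/mol); the calculation at ωB97M-V/def2-TZVP has -20.5 kcal/mol; the two values lie 0.5 kcal/mol apart, inside the margin.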